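The azide `CS(=O)(=O)[N:5]=[N+:6]=[N-:7]` carries a methanesulfonyl group on N5, and N7 is its terminal nitrogen. As drawn, N6 bears a formal positive charge and N7 a formal negative one. The alkyne `c1coc([C:2]#[CH:1])n1` has a hydrogen on C1, and C2 bears an oxazole ring, joined through the ring carbon that stands between the ring oxygen and the ring nitrogen. So one reacting end of each partner holds a substituent of interest: the sulfonyl group sits on N5, the oxazole on C2.

The step as drawn is `CS(=O)(=O)[N:5]=[N+:6]=[N-:7].c1coc([C:2]#[CH:1])n1>>CS(=O)(=O)[n:5]1[n:6][n:7][c:2](-c2ncco2)[cH:1]1`.

As drawn, from left to right, this step is a 1,3-dipolar cycloaddition of an azide to an alkyne.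

Which bonds have to appear? Reading the two sides, N5-C1 and N7-C2 are the two new bonds. In the product, N5, N6, N7, C2 and C1 make up a ring of five atoms, and it carries no formal charges. The methanesulfonyl group stays on N5, the oxazole stays on C2, and C1 keeps its hydrogen. C1-C2 is drawn as a triple bond in the alkyne, and in the product both of its atoms are ring members.

Where was the path located? The saddle point and the minima on both sides were optimised at B3LYP-D3(BJ)/def2-SVP. At the saddle point the reacting atoms form a ring of five atoms. Every other level here is a single point on those geometries.

What does it cost to reach that saddle point, and how far does the number depend on the level at which the energy is taken? The structures alone leave both questions open. The setting, unless another is named: electronic energy, B3LYP-D3(BJ)/def2-SVP, the gas phase, with a barrier measured from the separated molecules.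

What does a change of level do to the barrier? Take the levels by name, one after another, each time starting from the level of the geometry. Going from B3LYP-D3(BJ)/def2-SVP to M06-2X/6-31G(d)//B3LYP-D3(BJ)/def2-SVP, in electronic energy in the gas phase, raises the barrier, counted from the separated molecules, by 3.4 kcal/mol.

What of PBE0-D3(BJ)/def2-TZVP? Going from B3LYP-D3(BJ)/def2-SVP to PBE0-D3(BJ)/def2-TZVP//B3LYP-D3(BJ)/def2-SVP, in electronic energy in the gas phase, raises the barrier, counted from the separated molecules, by 2.7 kcal/mol.

And ωB97X-D/6-311+G(d,p)? Going from B3LYP-D3(BJ)/def2-SVP to ωB97X-D/6-311+G(d,p)//B3LYP-D3(BJ)/def2-SVP, in electronic energy in the gas phase, raises the barrier, counted from the separated molecules, by 4.9 kcal/mol.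

How high, then, is the barrier in each case? Where the structures were optimised, the calculation has a 14.9 kcal/mol barrier at B3LYP-D3(BJ)/def2-SVP in the gas phase, in electronic energy, above the separated molecules. Then comes an 18.3 kcal/mol barrier at M06-2X/6-31G(d)//B3LYP-D3(BJ)/def2-SVP in the gas phase, in electronic energy, above the separated molecules. Beside it stands a 17.6 kcal/mol barrier at PBE0-D3(BJ)/def2-TZVP//B3LYP-D3(BJ)/def2-SVP in the gas phase, in electronic energy, above the separated molecules. The last of the four is a 19.8 kcal/mol barrier at ωB97X-D/6-311+G(d,p)//B3LYP-D3(BJ)/def2-SVP in the gas phase, in electronic energy, above the separated molecules.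

What remains is the step as a whole, from the azide and the alkyne to the ring with its two new bonds. The optimisation level gives a -69.9 kcal/mol reaction energy at B3LYP-D3(BJ)/def2-SVP in the gas phase, in electronic energy, between the separate, relaxed molecules of the two sides. In the same order of levels, next comes a -74.1 kcal/mol reaction energy at M06-2X/6-31G(d)//B3LYP-D3(BJ)/def2-SVP in the gas phase, in electronic energy, between the separate, relaxed molecules of the two sides. Then the calculation has a -72.0 kcal/mol reaction energy at PBE0-D3(BJ)/def2-TZVP//B3LYP-D3(BJ)/def2-SVP in the gas phase, in electronic energy, between the separate, relaxed molecules of the two sides. The list closes with a -70.8 kcal/mol reaction energy at ωB97X-D/6-311+G(d,p)//B3LYP-D3(BJ)/def2-SVP in the gas phase, in electronic energy, between the separate, relaxed molecules of the two sides.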